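`O=[c:2]1[o:6][c:4](-c2ccc(Cl)cc2)[n:7][s:3]1>>O=[C:2]=[O:6].Clc1ccc([C:4]#[N+:7][S-:3])cc1`

`O=[c:2]1[o:6][c:4](-c2ccccc2F)[n:7][s:3]1>>O=[C:2]=[O:6].Fc1ccccc1[C:4]#[N+:7][S-:3]`

One class holds both reactions shown: taken from left to right as drawn, either one is a loss of carbon dioxide from a 1,3,4-oxathiazol-2-one to a nitrile sulfide.

From one drawing to the other a single group is swapped: the phenyl group on C4 carries chlorine in the 4-chlorophenyl member and fluorine in the 2-fluorophenyl member. On the left-hand side of each reaction stands one molecule, a five-membered ring of C2, O6, C4, N7 and S3, with a carbonyl oxygen on C2. On the right-hand side stand two molecules: carbon dioxide, built from C2, O6 and that carbonyl oxygen, and the nitrile sulfide, a chain of C4, N7 and S3 with a plus charge on N7 and a minus charge on S3. In both members, C4-O6 breaks and S3-C2 breaks, and the ring is gone. C2-O6, a single bond in the ring, is a double bond in carbon dioxide, and C4-N7 is drawn as a triple bond on the right-hand side. The changed group is bonded directly to C4, an atom whose bonds change, on both sides. In the 4-chlorophenyl member the chlorine stands on the phenyl carbon opposite the one bonded to C4; in the 2-fluorophenyl member the fluorine stands on the phenyl carbon next to that one. Carbon dioxide holds none of the group.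

Neither the kind of energy nor the medium changes: each number is an electronic reaction energy in the gas phase; structures are not part of the comparison: reactants and products are those optimised at B3LYP-D3(BJ)/def2-SVP for both levels; both reaction energies are defined alike: the difference between the separate, relaxed molecules of the two sides, with the left-hand side subtracted; lower means further towards the negative; at 1.0 kcal/mol or less apart, two reaction energies are too close to call.

At M06-2X/def2-TZVP the 4-chlorophenyl member shows a reaction energy of 17.6 kcal/mol, the 2-fluorophenyl member one of 15.1 kcal/mol: a difference of 2.5 kcal/mol, and the 2-fluorophenyl member lies lower.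

Taken at ωB97M-V/def2-TZVP, the reaction energy is 22.3 kcal/mol in the 4-chlorophenyl member's case and 19.8 kcal/mol in the 2-fluorophenyl member's; the two differ by 2.5 kcal/mol, with the 2-fluorophenyl member the lower.

The difference, the 2-fluorophenyl member's reaction energy less the 4-chlorophenyl member's, is what a formal exchange would cost or give: the 2-fluorophenyl member's reaction forwards together with the 4-chlorophenyl member's backwards.

The step from M06-2X/def2-TZVP to ωB97M-V/def2-TZVP changes the reaction energy of the 4-chlorophenyl member by +4.7 kcal/mol and that of the 2-fluorophenyl member by +4.7 kcal/mol: the difference stays at -2.5 kcal/mol, the same to the tenth.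

For 189 counted pairs from 157 reactions of the class, signs aside, the median is 4.6 kcal/mol for a reaction energy's shift and 0.1 kcal/mol for a difference's change, and 0.2 kcal/mol bounds the change in eight pairs out of ten; a lower member is named at M06-2X/def2-TZVP in 49 pairs; at ωB97M-V/def2-TZVP that member stays lower in 48, gives way in none, and the call is too close in 1; the pairs counted for the class include this pair.

If a pair is a new one of this class, the difference at ωB97M-V/def2-TZVP can be put equal to the one at M06-2X/def2-TZVP, a rule that is off by 0.2 kcal/mol or less eight times out of ten; the lower member stays the lower in 48 of 49 pairs that can be ranked; for a single reaction energy the median shift is 4.6 kcal/mol: at least twice a difference's 0.1 kcal/mol; whether either level is right in itself, these counts do not say.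

In this pair the difference is the same to the tenth at both settings, within the rule's 0.2 kcal/mol; at M06-2X/def2-TZVP as at ωB97M-V/def2-TZVP, the lower reaction energy belongs to the 2-fluorophenyl member.

How often such an estimate holds was counted on some computed cases of the class; for further cases it may hold less often.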